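`FC(F)[C:11]1=[CH:7][CH2:8][CH:10]=[CH:9][CH2:1]1>>FC(F)[c:11]1[cH:7][cH:8][cH:10][cH:9][cH:1]1.[H][H]`

`F[C:11]1=[CH:7][CH2:8][CH:10]=[CH:9][CH2:1]1>>F[c:11]1[cH:7][cH:8][cH:10][cH:9][cH:1]1.[H][H]`

One class holds both reactions shown: taken from left to right as drawn, either one is a loss of dihydrogen from a cyclohexa-1,4-diene to an arene.

The two structures differ in one group on C11: the difluoromethyl member carries a difluoromethyl group there, the fluoro member a fluorine atom. On the left-hand side of each reaction stands one six-membered ring with methylene carbons at C1 and C8 and double bonds C7-C11 and C9-C10; on the right-hand side stand the arene and dihydrogen. In both members the right-hand side has the new H8-H1 bond, and the bonds C8-H8 and C1-H1 are gone. The ring bonds C8-C7, C8-C10, C11-C1 and C1-C9, drawn single on the left, and C7-C11 and C9-C10, drawn double there, are arene bonds on the right. On both sides the changed group stands on C11, which carries neither departing hydrogen: C11 is bonded to C1, and C7 stands between C11 and C8.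

Either member's reaction energy is a difference between the separate, relaxed molecules of the two sides: right-hand side less left-hand side; structures are not part of the comparison: reactants and products are those optimised at B3LYP-D3(BJ)/def2-SVP for both levels; gas phase and electronic energy are common to the four reaction energies; lower means more negative or less positive, and a lower member is named only where the two differ by more than 1.0 kcal/mol.

At M06-2X/def2-TZVP the reaction energy of the difluoromethyl member is 1.9 kcal/mol and that of the fluoro member 1.1 kcal/mol; neither is named as the lower, since 0.8 kcal/mol is too close to call.

Taken at ωB97M-V/def2-TZVP, the reaction energy is 3.5 kcal/mol in the difluoromethyl member's case and 2.4 kcal/mol in the fluoro member's; the fluoro member's reaction energy is the lower of the two, by 1.1 kcal/mol.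

The difference, the fluoro member's reaction energy less the difluoromethyl member's, is itself a reaction energy: that of a formal exchange, the fluoro member's reaction run forwards and the difluoromethyl member's run backwards.

The step from M06-2X/def2-TZVP to ωB97M-V/def2-TZVP changes the reaction energy of the difluoromethyl member by +1.6 kcal/mol and that of the fluoro member by +1.3 kcal/mol; the difference between the two changes by 0.3 kcal/mol, from -0.8 kcal/mol to -1.1 kcal/mol.

Within the class (107 counted pairs from 71 reactions), by size, reaction energies shift by 1.5 kcal/mol in the median and differences change by 0.1 kcal/mol; eight in ten differences change by no more than 0.2 kcal/mol; 45 pairs can be ranked at M06-2X/def2-TZVP, and at ωB97M-V/def2-TZVP the ranking is unchanged in 43, reversed in none and lost, as too close, in 2; the pairs counted for the class include this pair.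

If a further pair from the class is to be judged, no correction is applied: the difference at M06-2X/def2-TZVP is taken over at ωB97M-V/def2-TZVP, and eight times out of ten that misses by 0.2 kcal/mol or less; of the 45 ranked pairs the ranking survives in 43; a difference changes by 0.1 kcal/mol in the median, a reaction energy on its own shifts by 1.5 kcal/mol: at least twice as much; the 0.2 kcal/mol reflects how the differences scatter, not how accurate either level is.

Carried over unchanged, this pair's difference would be off by 0.3 kcal/mol, outside the 0.2 kcal/mol allowed; and a ranking is possible at ωB97M-V/def2-TZVP (the fluoro member lower) but not at M06-2X/def2-TZVP.

How often such an estimate holds was counted on some computed cases of the class; for further cases it may hold less often.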